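Note to self, this step: `O=C(N1CS(=O)(c2c1cccc2)=O)c1cc(Cl)[c:5](c(C(F)(F)F)c1)[O-:4].[Br:2][CH2:9]c1ccc(F)cc1>>c1cc(ccc1F)[CH2:9][O:4][c:5]1c(C(F)(F)F)cc(cc1Cl)C(=O)N1c2ccccc2S(C1)(=O)=O.[Br-:2]`. The first thing the forecaster thought was that O4 would attack C9 from the back while bromide leaves. What happens here is a halide displacement at carbon by an aryloxide.

Reading the drawing: the substrate carries its negative charge on O4, which sits on the ring carbon C5. The two ring carbons next to C5 hold a chlorine and a trifluoromethyl group, and the carbonyl group stands opposite C5. The fluorobenzyl bromide has C9 as its methylene carbon, joined to Br2 and to the fluorinated ring. O4-C9 forms and C9-Br2 breaks. Bromide is the second product.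

The forecaster judged O4 to be an unusually weak nucleophile for an oxyanion. It reasoned that the ring would spread the charge on O4 and that the three substituents would draw it away. The forecaster inferred a base about as weak as bromide. The driving force would then come mainly from the new carbon-oxygen bond. The forecaster expected the stabilised charge to push the barrier noticeably above that of a simple phenoxide. It expected the benzylic ring to limit that rise through conjugation with the p-type orbital at C9.

For the geometry, the forecaster reasoned that a weak nucleophile should go with substantial departure of bromide. It expected both O4-C9 and C9-Br2 to be fairly long at the transition state, and it thought that benzylic transition states tend that way.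

Now the numbers. Behind the energies and geometries stands the neural network potential OrbMol v2. Gas-phase electronic energy is meant, measured from the two partners' complex, if nothing else is said. This step comes out with a barrier that comes to 20.8 kcal/mol. The blind forecast of 17.0 kcal/mol for the barrier was 3.8 kcal/mol too low. The barrier belongs to a single initial conformer.

Next, the saddle point itself. GFN2-xTB provided charges and Wiberg bond orders. The attacking oxygen, C9 and the leaving bromine are arranged with O4-C9-Br2 at 164° at the saddle. The computed structure has an O4-C9 bond order of 0.39 at the transition state, a C9-Br2 bond order of 0.37 and a C5-O4 bond order of 1.34. On charge, the substrate has given up charge at the saddle point, and the fluorobenzyl bromide has taken up charge at the saddle point.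

Lengths, leaving side: the reactant has C9-Br2 measuring 1.98 Å at the reactant end of the path. The saddle point shows C9-Br2 of length 2.65 Å at the saddle. The guess of 2.42 Å for C9-Br2 ended up 0.23 Å too short.

Attacking side: in the product O4 and C9 are bonded, with O4-C9 of length 1.47 Å at the product end. The computed saddle point has O4-C9 at 1.90 Å in the transition state. The forecast of 2.02 Å for O4-C9 proved 0.12 Å too long. The potential imitates ωB97M-V/def2-TZVPD.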